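`N[c:5]1[nH][c:9](N)[n:4][n:3]1`

Let us put the bonds on the board. One new bond is needed: C5-C9 forms, across the ring. Nothing is drawn as broken. We start from `N[c:5]1[nH][c:9](N)[n:4][n:3]1`, a five-membered ring in which C5 and C9 each carry an amino group and are both joined to the ring nitrogen that bears a hydrogen. On the other side of the ring, C5 is joined to N3, N3 to N4, and N4 to C9. We end at `N[C:5]12N[C:9]1(N)[N:4]=[N:3]2`. There C5 and C9 are bonded to each other, so the old five-membered ring is divided into two rings that share the C5-C9 edge. In the drawing of the product, C5-N3 drops to a single bond and C9-N4 drops to a single bond. Between the two nitrogens, N3-N4 rises to a double bond. At the saddle point the reacting atoms C5 and C9 form a ring of three atoms with the bridging nitrogen.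

Now we need a convention for the energies, and we write it in the corner of the board: barriers are counted from the minimum at the reactant end of the path; unless something else is named they are given in electronic energy, in the gas phase, at B3LYP-D3(BJ)/def2-SVP. The saddle point and the minima on both sides of it are optimised there, and every other level we name is a single point on those structures.

What do we want to know? How high is the climb to the saddle point at the geometries' own level? What does each of the other levels make of it? What does the dispersion term do to it? And how high does the product lie above the reactant?

We take the climb as our opening entry, and the calculation gives a barrier of 106.7 kcal/mol in electronic energy above the minimum at the reactant end of the path at B3LYP-D3(BJ)/def2-SVP in the gas phase. For the whole row of levels, with the saddle point and the minima on both sides kept as optimised at B3LYP-D3(BJ)/def2-SVP, the barrier in electronic energy above the minimum at the reactant end of the path in the gas phase comes to 106.5 kcal/mol at B3LYP/def2-SVP, 105.7 kcal/mol at M06-2X/def2-TZVP, 103.3 kcal/mol at ωB97M-V/def2-TZVP and 106.7 kcal/mol at B3LYP-D3(BJ)/def2-SVP.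

The reaction energies get a line of their own on the board. At the geometries' own level the calculation gives a reaction energy of 94.0 kcal/mol in electronic energy between the minima at the two ends of the path at B3LYP-D3(BJ)/def2-SVP in the gas phase. The same functional with the dispersion term left off gives a reaction energy of 94.0 kcal/mol in electronic energy between the minima at the two ends of the path at B3LYP/def2-SVP//B3LYP-D3(BJ)/def2-SVP in the gas phase. The next functional in the row gives a reaction energy of 88.7 kcal/mol in electronic energy between the minima at the two ends of the path at M06-2X/def2-TZVP//B3LYP-D3(BJ)/def2-SVP in the gas phase. The remaining one gives a reaction energy of 86.7 kcal/mol in electronic energy between the minima at the two ends of the path at ωB97M-V/def2-TZVP//B3LYP-D3(BJ)/def2-SVP in the gas phase.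

Then come the shifts against the geometries' own level, in the same order. For the dispersion term, at B3LYP-D3(BJ)/def2-SVP, in electronic energy, the D3(BJ) dispersion term moves the barrier, counted from the minimum at the reactant end of the path, by 0.2 kcal/mol, which counts as about the same. For the change of functional and basis set, going from B3LYP-D3(BJ)/def2-SVP to ωB97M-V/def2-TZVP//B3LYP-D3(BJ)/def2-SVP, in electronic energy in the gas phase, lowers the barrier, counted from the minimum at the reactant end of the path, by 3.3 kcal/mol.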